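Look first at what is drawn on the starting structure, `C[Si](C)(C)[C@@H:4]1[C:6](=O)[CH:9]=[C:3]1c1ccoc1`. The ring has four atoms. What sits on C4? A trimethylsilyl group and one hydrogen. Next to it stands C6, the carbonyl carbon of the ring. C3, also bonded to C4, carries the furyl group and is joined by a double bond to C9, which bears one hydrogen. C9 is bonded to C6, and that closes the ring.

Which bond goes? On both paths C6-C4 breaks. What else changes? C6-C9 rises to a double bond, C3-C4 rises to a double bond, and C9-C3 drops to a single bond. You end with an open chain that has a ketene at one end.

So where is the fork? The bonds are the same on both paths, and each path goes by the name of its alkene. The Z-alkene path runs `C[Si](C)(C)[C@@H:4]1[C:6](=O)[CH:9]=[C:3]1c1ccoc1>>C[Si](C)(C)/[CH:4]=[C:3](\c1ccoc1)[CH:9]=[C:6]=O`. The E-alkene path runs `C[Si](C)(C)[C@H:4]1[C:6](=O)[CH:9]=[C:3]1c1ccoc1>>C[Si](C)(C)/[CH:4]=[C:3](/c1ccoc1)[CH:9]=[C:6]=O`. The two starting structures are drawn as mirror images, but either enantiomer can take either path. In the drawn Z-alkene product, the trimethylsilyl group stands on the same side of the C3-C4 double bond as the furyl group. In the drawn E-alkene product, it stands on the same side as C9.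

What might you expect from the structures alone? The forecaster reasoned that the furyl group on C3 would help both paths equally. The forecaster judged that the trimethylsilyl group on C4 would decide the matter. It reasoned that a strong donor on the breaking carbon should swing outward because its filled carbon-silicon orbital could then mix with the emerging pi system, but this premise is probably mistaken: in such ring openings a silyl group acts mainly as an acceptor, through its empty carbon-silicon antibonding orbitals. It also argued that the outward swing would keep the large silyl group away from C9 and its hydrogen. The forecaster thought that this outward swing would give the Z-alkene. The forecaster expected that the Z-alkene path would have the lower barrier, and it guessed a size for the gap.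

What follows is electronic energy at ωB97M-V/def2-TZVP on geometries from B3LYP-D3(BJ)/def2-SVP in the gas phase wherever nothing else is named, with each barrier counted from the reactant at its lowest located minimum. The blind forecast that the Z-alkene path would have the lower barrier does not hold: the barrier in electronic energy above the reactant at its lowest located minimum at ωB97M-V/def2-TZVP//B3LYP-D3(BJ)/def2-SVP in the gas phase on the Z-alkene path, 28.4 kcal/mol, is higher than that on the E-alkene path, 24.4 kcal/mol. On the size of the gap, the blind forecast of 3.0 kcal/mol for the gap by which the Z-alkene path would lie below the other, both barriers taken in electronic energy above the reactant at its lowest located minimum at ωB97M-V/def2-TZVP//B3LYP-D3(BJ)/def2-SVP in the gas phase, came out 7.0 kcal/mol too large.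

Now set the two barriers side by side: the barrier in electronic energy above the reactant at its lowest located minimum at ωB97M-V/def2-TZVP//B3LYP-D3(BJ)/def2-SVP in the gas phase of the Z-alkene path lies 4.0 kcal/mol above that of the E-alkene path. Where does that leave the fork? The E-alkene path is favoured over the Z-alkene path, of the paths computed.

Next, look inside the two saddle points. How far has C6 moved from C4 on each path? C6-C4 at the E-alkene transition state, 2.18 Å, is longer than that bond at the Z-alkene transition state, 2.13 Å. For progress along each path, you need one convention: the bond orders are of Wiberg's kind, in the IAO basis, at B3LYP-D3(BJ)/def2-SVP. Take the two paths in turn: the Z-alkene transition state is central, and the E-alkene transition state is late.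

What about the open chains themselves? Compare each product with its reactant: the reaction energy in electronic energy between the separate, relaxed molecules of the two sides at ωB97M-V/def2-TZVP//B3LYP-D3(BJ)/def2-SVP in the gas phase on the E-alkene path, 3.7 kcal/mol, and that on the Z-alkene path, 3.2 kcal/mol, are about the same. One more pair of barriers remains, for you to set beside the first: the barrier in electronic energy above the reactant at its lowest located minimum at B3LYP-D3(BJ)/def2-SVP in the gas phase on the Z-alkene path, 25.6 kcal/mol, is higher than that on the E-alkene path, 22.3 kcal/mol.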